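`C[C:7]#[N+:6][CH-:8]/[C:3](C)=[N:4]/C1CCCC1`

Start with the groups in the drawing: a methyl group sits on C7, a second methyl group sits on C3, a cyclopentyl group sits on N4, and C8 carries one hydrogen. The reaction as drawn is `C[C:7]#[N+:6][CH-:8]/[C:3](C)=[N:4]/C1CCCC1>>C[c:7]1[n:6][cH:8][c:3](C)[n:4]1C1CCCC1`. As drawn, from left to right, this step is a ring closure of a C-imidoyl nitrile ylide to an imidazole.

The reacting part of the ylide is an open chain that runs C7, N6, C8, C3, N4. The formal charges stand side by side in that chain: N6 carries the plus charge and C8 carries the minus charge. C7 is joined to N6 by a triple bond, and the methyl group is its one other neighbour. C3 is joined to C8 by a single bond and to N4 by a double bond, and its methyl group is its third neighbour. N4 has two neighbours, C3 and the ring carbon of the cyclopentyl group, whose own bonds stay as drawn.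

C7 and N4 are the two ends of the chain, and C7-N4 forms as the one new bond, so a ring closes. No bond breaks. Written with localised double bonds, the product differs in three further places: C7-N6 drops to a double bond, C8-C3 rises to a double bond, and C3-N4 drops to a single bond. The product `C[c:3]1[cH:8][n:6][c:7](C)[n:4]1C1CCCC1` has a new five-membered ring and carries no formal charges; N4 now bears the cyclopentyl group, C3 and C7 as its three neighbours.

Barriers from the reactant at its lowest located minimum, in electronic energy, in the gas phase, on geometries optimised at B3LYP-D3(BJ)/def2-SVP. -1.9 kcal/mol: by so much this step's barrier moves from B3LYP/def2-SVP, 3.2 kcal/mol, to B3LYP-D3(BJ)/def2-SVP, 1.3 kcal/mol. For that change the class's median is -0.9 kcal/mol over 42 steps computed alike; eight of ten lie between -1.2 kcal/mol and 0.0 kcal/mol; this step lies under the lower end of that span. What to allow for on a next step of this class computed alike: 0.9 kcal/mol around the barrier at B3LYP/def2-SVP with the class's median added, as in eight of ten or more of these steps. On this step itself 3.2 kcal/mol with the median added gives 2.3 kcal/mol, 1.0 kcal/mol from the 1.3 kcal/mol at B3LYP-D3(BJ)/def2-SVP: outside that allowance; without the median added the miss is 1.9 kcal/mol; this step is itself among the 42 steps counted.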